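`CC[C:4]#[N+:2][CH2-:7].C[C:6](C)=[CH:1][N+](=O)[O-]`

C4 carries an ethyl group and is drawn with a triple bond to N2, which bears a formal positive charge. N2 is joined by a single bond to C7, a methylene end that bears a formal negative charge: this partner is `CC[C:4]#[N+:2][CH2-:7]`. The other partner is `C[C:6](C)=[CH:1][N+](=O)[O-]`. Its C1 carries a nitro group and one hydrogen, and its C6 carries two methyl groups; C1 and C6 are joined by a double bond.

The reaction as drawn is `CC[C:4]#[N+:2][CH2-:7].C[C:6](C)=[CH:1][N+](=O)[O-]>>CC[C:4]1=[N:2][CH2:7][C:6](C)(C)[C@H:1]1[N+](=O)[O-]`. The step drawn here, read from left to right, is a 1,3-dipolar cycloaddition of a nitrile ylide to an alkene.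

Two bonds form, C4-C1 and C7-C6, and C1-C6 drops to a single bond. Each new bond joins one end of the first partner to one end of the second. C4, N2 and C7 come from the first partner, C1 and C6 from the second. The product `CC[C:4]1=[N:2][CH2:7][C:6](C)(C)[C@H:1]1[N+](=O)[O-]` holds a five-membered ring. The ring runs from C4 through N2, C7, C6 and C1 and back to C4. In that ring N2 stands between C4 and C7 and is joined to C4 by a double bond, and C4 keeps its ethyl group. C6 keeps both methyl groups and now has four carbon neighbours. C1 keeps its nitro group and its hydrogen, and it is a stereocentre as drawn. The formal charges on N2 and C7 are gone. The drawing leaves open where the transition state lies and how high the barrier is.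

Reading the path calls for two conventions. The setting, unless another is named: electronic energy, B3LYP-D3(BJ)/def2-SVP, the gas phase, with a barrier measured from the complex of the two partners. Charges are IAO charges and bond orders are Wiberg bond orders in the IAO basis. The atoms to watch are the four that carry the new bonds, C1, C4, C6 and C7. Look at C4-C1 and C7-C6. Once 25% of the stretch of the path in which the bonds change lies behind, the electronic energy at B3LYP-D3(BJ)/def2-SVP in the gas phase has come to 5.5 kcal/mol above the complex of the two partners; C4-C1 measures 2.64 Å (bond order 0.08), C7-C6 measures 2.64 Å (0.16).

Where does the transition state lie? The transition state comes at 36% of the stretch of the path in which the bonds change.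

How high is the barrier there? The calculation gives a 6.1 kcal/mol barrier in electronic energy above the complex of the two partners at B3LYP-D3(BJ)/def2-SVP in the gas phase. Beside it stands a 7.2 kcal/mol barrier in electronic energy above the complex of the two partners at ωB97M-V/def2-TZVP//B3LYP-D3(BJ)/def2-SVP in the gas phase.

How much of their change in bond order have the two forming bonds made at that point? The two forming bonds have made 20% of their change in bond order at the transition state, on average: by that measure (under 40% early, over 60% late) it is early; where it lies on the way, in per cent of the stretch, is another measure. The path has a single stage.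

Turn back to C4 and C1, and to C7 and C6. Once 51% of the stretch of the path in which the bonds change lies behind, the electronic energy at B3LYP-D3(BJ)/def2-SVP in the gas phase has come to 3.3 kcal/mol above the complex of the two partners; C4-C1 measures 2.40 Å (bond order 0.27), C7-C6 measures 2.18 Å (0.48). The path goes on beyond the point at 51% of that stretch: the energy there is still 64.4 kcal/mol above the minimum at the product end of the path. The whole step has a reaction energy of -61.1 kcal/mol in electronic energy between the minima at the two ends of the path at B3LYP-D3(BJ)/def2-SVP in the gas phase. For steps of this kind the more reliable ωB97M-V/def2-TZVP puts the reaction energy about 8 kcal/mol lower than B3LYP-D3(BJ)/def2-SVP does, which would make it about -69 kcal/mol for this step.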